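We start at the board with what the forecaster could see: two structures, the list of bonds that change, the level, the medium and what was asked, and not one number of the calculation. We write the step out in full so that everybody has the same atoms in front of them: `[CH3:7][OH:1].CC(C)O[C@@H](C)[CH:2]=[O:4]>>[CH2:7]=[O:1].CC(C)O[C@@H](C)[CH2:2][OH:4]`. As drawn, from left to right, this step is an uncatalysed transfer of two hydrogens from an alcohol to a carbonyl group. Partner A is `[CH3:7][OH:1]`, which bears O1, H7, C7 and H1, and partner B is `CC(C)O[C@@H](C)[CH:2]=[O:4]`, which bears C2 and O4.

Let us read the drawing slowly. H7 sits on C7 in partner A and ends up on C2 in the larger product, while H1 sits on O1 and ends up on O4. Two bonds form, H7-C2 and H1-O4, and two break, H7-C7 and O1-H1. C7-O1 rises to a double bond, and C2-O4 drops to a single bond. The carbon next to C2 bears an isopropoxy group and a methyl group, and no bond there changes as drawn.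

The forecaster reasoned that no acid and no base would ease this transfer. It reasoned that H7 would have to leave a neutral carbon and enter a neutral carbonyl group at a high intrinsic cost. It thought that a loss of entropy would come on top of that cost, and that the two would make up the barrier in free energy. The forecaster judged the transfer to be uphill. It concluded that the transition state should then look like the products. The forecaster pictured H7-C7 as stretched a long way and H1-O4 as close to complete, which would make the transition state late. The forecaster guessed a figure for the barrier and for each of those two bonds.

Now we open the calculation. The saddle point it locates has a single imaginary frequency of 1468i cm-1, and the path runs in one stage.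

We take the forming bond at O4. For H1-O4 the computed path holds an H1-O4 distance of 0.97 Å at the product end of the path and an H1-O4 distance of 1.18 Å at the transition state. The forecast of 1.10 Å for H1-O4 is 0.08 Å shorter than the calculated value and counts as a hit.

On the carbon side we take the breaking bond. H7-C7 comes with an H7-C7 distance of 1.11 Å at the reactant end of the path and an H7-C7 distance of 1.34 Å at the transition state. The forecast of 1.45 Å for H7-C7 is 0.11 Å longer than the calculated value. The remaining two bonds stand at an H7-C2 distance of 1.33 Å and an O1-H1 distance of 1.20 Å. Along the path H7-C7 and O1-H1 change together.

Next we look past the distances to the bonding itself. By bond order is meant the Wiberg bond order in the IAO basis, by charge the IAO charge, at B3LYP-D3(BJ)/def2-SVP. The bond order of H7-C2 at the transition state, 0.46, and that of H1-O4, 0.45, are about the same, and the bond order of H7-C7 at the transition state, 0.47, and that of O1-H1, 0.42, are about the same. The two carbon-oxygen bonds stand on the board as well, with a C7-O1 bond order of 1.34 at the transition state and a C2-O4 bond order of 1.31. Now we can ask how far the four bonds have come. The four forming and breaking bonds have made 50% of their change in bond order on average, and the structure has a synchronicity of 0.99 at the transition state. On the look of the transition state, the blind forecast that the transition state would be late does not hold: the transition state is central.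

Then we follow the electrons between the partners. Partner A has given up 0.21 e of charge at the transition state, and partner B has taken up 0.21 e of charge at the transition state. On partner A we mark C7 with a charge of -0.16 e at the reactant end of the path and C7 with a charge of 0.01 e at the transition state. On partner B we mark C2 with a charge of 0.28 e at the reactant end of the path and C2 with a charge of 0.14 e at the transition state.

Last comes the question of cost, and for that we fix our terms. The level is ωB97M-V/def2-TZVP//B3LYP-D3(BJ)/def2-SVP in the gas phase and the energies are given in free energy (harmonic, 1 atm), unless something else is named; a barrier is counted from the complex of the two partners. Between the frontier orbitals, the gap from the HOMO of partner A to the LUMO of partner B at B3LYP-D3(BJ)/def2-SVP, 6.4 eV, is smaller than the gap from the HOMO of partner B to the LUMO of partner A at B3LYP-D3(BJ)/def2-SVP, 8.4 eV. We ask what each partner pays to reach this geometry. The electronic distortion energy of partner B at B3LYP-D3(BJ)/def2-SVP in the gas phase, 15.7 kcal/mol, is smaller than that of partner A, 48.3 kcal/mol. For the whole step the calculation has a reaction energy in free energy (harmonic, 1 atm) between the minima at the two ends of the path at ωB97M-V/def2-TZVP//B3LYP-D3(BJ)/def2-SVP in the gas phase that comes to 7.2 kcal/mol. Now the climb itself. On the geometries optimised at B3LYP-D3(BJ)/def2-SVP, the saddle point's and those of the minima on both sides, the barrier in free energy (harmonic, 1 atm) above the complex of the two partners in the gas phase comes to 30.5 kcal/mol at B3LYP-D3(BJ)/def2-SVP, 31.9 kcal/mol at B3LYP-D3(BJ)/def2-TZVP, 35.0 kcal/mol at M06-2X/6-31G(d), 34.0 kcal/mol at ωB97X-D/def2-TZVP and 35.3 kcal/mol at ωB97M-V/def2-TZVP. The blind forecast of 42.0 kcal/mol for the barrier in free energy (harmonic, 1 atm) above the complex of the two partners at ωB97M-V/def2-TZVP//B3LYP-D3(BJ)/def2-SVP in the gas phase lies 6.7 kcal/mol over the calculated value.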